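Which bonds change in the step `C1CC1[N+:8](=[CH2:4])[O-:9].N#C[C:1]#[C:6]C#N>>N#C[C:1]1=[C:6](C#N)[O:9][N:8](C2CC2)[CH2:4]1`, and how high is its barrier?

The ring of atoms in which the bonds change has five members at the saddle point: C4, N8, O9, C6 and C1. Three of them come from the nitrone `C1CC1[N+:8](=[CH2:4])[O-:9]` and two from dicyanoacetylene `N#C[C:1]#[C:6]C#N`. In the nitrone, C4 is a methylene end, doubly bonded to N8; N8 carries a formal positive charge and the cyclopropyl group, and O9, singly bonded to N8, carries a formal negative charge. The chain of C4, N8 and O9 thus offers two ends, one carbon and one oxygen, with N8 between them. In the other partner, C1 and C6 are joined by a triple bond, and each bears one cyano group. These two alkyne carbons are the atoms of that partner that the drawn reaction touches; the cyano groups keep their triple bonds. Exchanging C1 and C6 gives the same structure, so the drawing leaves one product.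

The carbon end goes to C1 and the oxygen end to C6: C4-C1 forms and O9-C6 forms, in the same step. No atom is lost. C4-N8 drops to a single bond, and C1-C6 drops to a double bond. The result is the product `N#C[C:1]1=[C:6](C#N)[O:9][N:8](C2CC2)[CH2:4]1`, a neutral ring. In it O9 is joined to N8 and C6, and C4 is a ring methylene between N8 and C1. N8 has three single bonds, to O9, to C4 and to the cyclopropyl group, which is unchanged as drawn, and the formal charges of the nitrone are gone.

How high is the barrier to this ring closure?

Energies are electronic, at B3LYP-D3(BJ)/def2-SVP; the barrier is counted from the complex of the two partners; each number in a solvent rests on single points at the gas-phase geometries and is set against the gas phase; 0.5 kcal/mol or less counts as about the same. For this step the calculation finds a barrier of 9.8 kcal/mol in the gas phase. The conductor-like model lowers the barrier by 1.8 kcal/mol in acetonitrile and lowers it by 0.9 kcal/mol in toluene. SMD lowers the barrier by 2.4 kcal/mol in acetonitrile and lowers it by 1.1 kcal/mol in toluene. The two continuum models part most for acetonitrile: SMD gives a barrier 0.6 kcal/mol lower than the conductor-like model. The charges are IAO charges. The labelled atoms are C4, N8 and O9 of the nitrone and the alkyne carbons C1 and C6; at them C4-C1 and O9-C6 form, C4-N8 drops to a single bond and C1-C6 drops to a double bond, while N8-O9 is drawn single on both sides. The labelled atoms bear 0.22 e less charge, whatever its sign, at the transition state than at the reactant end of the path. Of every 100 steps computed alike whose labelled atoms bear over 0.10 e less charge, signs aside, at the transition state, acetonitrile in the conductor-like model lowers the barrier in 31, leaves it about the same in 36 and raises it in 33: this step is one of the 31 with the lower barrier; in SMD acetonitrile lowers this step's barrier.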